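The bonds to be made and broken are read from `CCOC(=O)/[CH:5]=[CH:1]/[CH2:8][N+:4](C)(C)[O-:9]>>CCOC(=O)[C@H:5]([CH:1]=[CH2:8])[O:9][N:4](C)C`: C5-O9 forms and C8-N4 breaks. As drawn, from left to right, this step is a [2,3]-Meisenheimer rearrangement of an allylic amine oxide. The reactant is an ethyl ester whose carbonyl carbon is attached to C5, one end of the C5-C1 double bond; C5 and C1 each carry one hydrogen, and the ester group and C8 stand trans across that double bond. C8 is a methylene carbon joining C1 to N4. N4 bears two methyl groups and O9 and carries a positive formal charge, while O9, attached to N4 alone, carries a negative one. In the product, C5-C1 drops to a single bond and C1-C8 rises to a double bond, with C8 as the methylene end of a vinyl group on C5. C5 now bears hydrogen, the ester group, O9 and that vinyl group, and is a stereocentre drawn with one configuration. O9 links C5 to N4, and neither O9 nor N4 carries a formal charge. The two barriers are taken from the reactant at its lowest located minimum; one level serves throughout, B3LYP-D3(BJ)/def2-SVP in the gas phase, for geometries and harmonic frequencies too; in this class one molecule passes through the saddle point. Zero-point energy is what a molecule's vibrations keep at absolute zero; a barrier takes in its change from starting point to saddle point. In electronic energy the barrier is 8.5 kcal/mol, with zero-point energy 6.9 kcal/mol: this step's correction comes to -1.6 kcal/mol. In the 91 steps counted for this class the median correction is -1.5 kcal/mol, four in five from -1.9 kcal/mol to -0.9 kcal/mol; this step's correction lies inside that range. The class's lesson for a further step: electronic barrier less 1.5 kcal/mol for the barrier with zero-point energy; a margin of 0.6 kcal/mol covered at least four in five counted steps. On this step the rule predicts 7.0 kcal/mol, the calculation finds 6.9 kcal/mol, 0.1 kcal/mol away, inside the margin. With the geometries unchanged, a better level, ωB97M-V/def2-TZVP, gives this step an electronic barrier of 20.5 kcal/mol.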